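Both reactions start from the same quinone, `O=C1C=CC(=O)[C:6](Cl)=[CH:2]1`, and differ in the diene: the bromo member brings `[CH2:9]=[CH:5]/[CH:4]=[CH:1]/Br`, the methyl member `[CH2:9]=[CH:5]/[CH:4]=[CH:1]/C`. On the quinone, the ring carbon C6 bears chlorine and its double-bond neighbour C2 bears hydrogen. On the diene, C9 is an unsubstituted methylene end, while C1 at the opposite end bears the group that varies, bromine in one member and a methyl group in the other. Two bonds form, C1-C2 and C9-C6, and the reacting atoms make a ring of six atoms in an exo transition state. C5-C4 rises to a double bond, while C6-C2, C9-C5 and C4-C1 each drop to a single bond. The one change sits on C1, an atom that gains a bond, and the chlorine on C6 stands in both members.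

The forecaster reasoned that the methyl group would raise the occupied orbital of the diene and concentrate density at its terminus, and that this would narrow the gap to the empty orbital of the quinone. The forecaster thought that bromine would pull density away from the diene, and that the diene would then be a poorer partner for the quinone. The forecaster concluded that the methyl member should have the lower barrier, and that a gap of a stated size should separate the two.

What follows is electronic energy at ωB97M-V/def2-TZVP on geometries from B3LYP-D3(BJ)/def2-SVP in the gas phase wherever nothing else is named, with each barrier counted from the separated molecules. On the direction of the effect, the blind forecast that the methyl member would have the lower barrier holds: the barrier in electronic energy above the separated molecules at ωB97M-V/def2-TZVP//B3LYP-D3(BJ)/def2-SVP in the gas phase for the bromo member, 19.4 kcal/mol, is higher than that for the methyl member, 15.9 kcal/mol. The blind forecast of 2.5 kcal/mol for the gap by which the methyl member would lie below the other, both barriers taken in electronic energy above the separated molecules at ωB97M-V/def2-TZVP//B3LYP-D3(BJ)/def2-SVP in the gas phase, came out 1.0 kcal/mol too small, which counts as a hit. Set side by side, the barrier in electronic energy above the separated molecules at ωB97M-V/def2-TZVP//B3LYP-D3(BJ)/def2-SVP in the gas phase of the bromo member lies 3.5 kcal/mol above that of the methyl member.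

The bond orders are of Wiberg's kind, in the IAO basis and the charges are IAO charges, at B3LYP-D3(BJ)/def2-SVP. The varied group stands on C1, and C1-C2 is the bond to ask about, with C9-C6 beside it. How far has each new bond come? C9-C6 and C1-C2 are about equally far along at the transition state of the methyl member; C9-C6 and C1-C2 are about equally far along at the transition state of the bromo member. Along the path as a whole, the transition state is early in both members. Across the pair, the two members are about the same in the mean share of their change in bond order that the two forming bonds have made, the charge on C9, the charge on C6, the charge on C2 and the synchronicity, all at the transition state. At the carbon that carries the varied group, the charge on C1 at the transition state of the bromo member, -0.17 e, is more negative than that at the transition state of the methyl member, -0.06 e.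

Where the step ends, the reaction energy in electronic energy between the separate, relaxed molecules of the two sides at ωB97M-V/def2-TZVP//B3LYP-D3(BJ)/def2-SVP in the gas phase for the methyl member, -44.7 kcal/mol, and that for the bromo member, -44.4 kcal/mol, are about the same. Last comes the other pair of barriers: the barrier in electronic energy above the separated molecules at B3LYP-D3(BJ)/def2-SVP in the gas phase for the methyl member, 8.9 kcal/mol, is lower than that for the bromo member, 12.6 kcal/mol.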